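In `COC(=O)C[C:4]#[N+:6][S-:8]` the reacting chain runs C4, N6, S8. C4 is triply bonded to N6 and carries a methylene group, and that methylene group holds the methyl ester, one carbon away from C4. N6 bears a positive formal charge and S8, at the end of the chain, a negative one. In `[CH2:9]=[N:5]CC#N` the reacting pair is the double bond between N5 and C9. C9 is a methylene end with two hydrogens and no other group. N5 carries a methylene group that holds the cyano group, again one carbon away from the reacting atom.

The reaction as drawn is `COC(=O)C[C:4]#[N+:6][S-:8].N#CC[N:5]=[CH2:9]>>COC(=O)C[C:4]1=[N:6][S:8][N:5](CC#N)[CH2:9]1`. Two bonds form: C4 joins C9, and S8 joins N5. Each new bond links an end of the three-atom chain to an end of the double bond. C9-N5 drops to a single bond. C4-N6, triple on the left of the drawing, stands double on the right. The drawn product is a five-membered ring with one sulfur, two nitrogens and two carbons, and it carries no formal charges. The ester and cyano groups stay outside the ring, each on its methylene group. The step drawn here, read from left to right, is a 1,3-dipolar cycloaddition of a nitrile sulfide to an imine. This way round is one of two ways in which these two partners could add; calculation alone does not settle which way such partners take in an experiment.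

The new bonds are the ones to follow along the path, through their lengths and bond orders at points of the stretch in which the bonds change. Energies are given in electronic energy at B3LYP-D3(BJ)/def2-SVP in the gas phase and a barrier is counted from the complex of the two partners, unless something else is named. The bond orders are of Wiberg's kind, in the IAO basis.

How far apart are C4 and C9, and S8 and N5, near the start of the stretch? The point at 2% of the stretch of the path in which the bonds change has an electronic energy at B3LYP-D3(BJ)/def2-SVP in the gas phase of 6.9 kcal/mol above the complex of the two partners, with 2.63 Å for C4-C9 (bond order 0.05), 2.93 Å for S8-N5 (0.05). Where does the transition state lie? The transition state is reached at 38% of the stretch of the path in which the bonds change. How high is the barrier? The calculation gives a 14.7 kcal/mol barrier at B3LYP-D3(BJ)/def2-SVP in the gas phase, in electronic energy, above the complex of the two partners. Beside it stands an 18.8 kcal/mol barrier at ωB97M-V/def2-TZVP//B3LYP-D3(BJ)/def2-SVP in the gas phase, in electronic energy, above the complex of the two partners. How far have the bonds changed at the transition state? Judged by how far the bond changes have come at the transition state, 34% on average (under 40% early, over 60% late), the transition state is early; the per cent of the stretch says where it lies on the way, which is another measure. Along the path the bonds change in one stage.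

What do the pairs C4 with C9 and S8 with N5 show at the middle of the stretch? The point at 50% of the stretch of the path in which the bonds change has an electronic energy at B3LYP-D3(BJ)/def2-SVP in the gas phase of 11.7 kcal/mol above the complex of the two partners, with 1.88 Å for C4-C9 (bond order 0.61), 2.55 Å for S8-N5 (0.43). The path goes on beyond the point at 50% of that stretch: the energy there is still 36.5 kcal/mol above the minimum at the product end of the path. The step as a whole carries a -24.8 kcal/mol reaction energy at B3LYP-D3(BJ)/def2-SVP in the gas phase, in electronic energy, between the minima at the two ends of the path. B3LYP-D3(BJ)/def2-SVP puts this step's reaction energy too high: on the same geometries ωB97M-V/def2-TZVP gives -34.9 kcal/mol.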